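`C[C:2]#[N+:3][CH2-:7].C[C:9](C)=[CH:8]C1OCCO1>>C[C:2]1=[N:3][CH2:7][C@H:8](C2OCCO2)[C:9]1(C)C`

`C[C:2]#[N+:3][CH2-:7].C[C:9](C)=[CH:8]C(F)(F)F>>C[C:2]1=[N:3][CH2:7][C@H:8](C(F)(F)F)[C:9]1(C)C`

Each of the two reactions drawn here, read from left to right, is a 1,3-dipolar cycloaddition of a nitrile ylide to an alkene.

The nitrile ylide is the same in both reactions: C2, which carries a methyl group, is triply bonded to the positively charged N3, and N3 carries the negatively charged methylene carbon C7. Part of the alkene is common to both as well: C9 carries two methyl groups and is doubly bonded to C8, which carries one hydrogen. In both reactions two bonds form, C2-C9 and C7-C8; C9-C8 drops to a single bond, C2-N3 drops to a double bond, and no bond breaks. The one group that is changed is the remaining substituent on C8, an atom that gains a bond. In the 1,3-dioxolan-2-yl member it is a saturated five-membered ring with two oxygen atoms, attached through the carbon between them. In the trifluoromethyl member it is a carbon carrying three fluorine atoms. Each product is a five-membered ring of four carbons and one nitrogen, with one carbon-nitrogen double bond in the ring. In each product, the changed group stands on C8, the one stereocentre as drawn.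

Two barriers that lie 1.0 kcal/mol or less apart count as too close to call; all barriers here are electronic energies in the gas phase; the zero of both barriers is the separated molecules; each structure is the one optimised at B3LYP-D3(BJ)/def2-SVP, whatever the level of its energy.

The 1,3-dioxolan-2-yl member's barrier stands at 7.1 kcal/mol and the trifluoromethyl member's at 4.1 kcal/mol at M06-2X/def2-TZVP, a gap of 3.0 kcal/mol with the trifluoromethyl member as the lower.

The barriers at ωB97M-V/def2-TZVP are 6.6 kcal/mol for the 1,3-dioxolan-2-yl member and 4.0 kcal/mol for the trifluoromethyl member; the trifluoromethyl member's is the lower by 2.6 kcal/mol.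

Set against M06-2X/def2-TZVP, ωB97M-V/def2-TZVP moves the 1,3-dioxolan-2-yl member's barrier by -0.5 kcal/mol and the trifluoromethyl member's by -0.1 kcal/mol; the trifluoromethyl member's barrier less the 1,3-dioxolan-2-yl member's makes a gap of -3.0 kcal/mol before the change and of -2.6 kcal/mol after, a move of 0.4 kcal/mol.

Across 232 counted pairs of 229 reactions in this class, by size, the median move is 0.2 kcal/mol for a barrier and 0.2 kcal/mol for a gap, and eight gaps of ten move by 0.4 kcal/mol or less; 180 of the pairs have a gap that is called at M06-2X/def2-TZVP: at ωB97M-V/def2-TZVP the order is kept in 175 of these, turned round in none and too close to call in 5; this pair is among those counted.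

If a further pair of this class is in question, the gap at ωB97M-V/def2-TZVP is estimated as the gap at M06-2X/def2-TZVP, plus or minus 0.4 kcal/mol in eight cases of ten; a single barrier moves no further here than a gap: 0.2 kcal/mol in the median against 0.2 kcal/mol; these numbers leave aside how near either level comes to the truth.

Here the gap moves by 0.4 kcal/mol, which is within the allowance of 0.4 kcal/mol; the order of the two holds, with the trifluoromethyl member the lower at M06-2X/def2-TZVP as at ωB97M-V/def2-TZVP.

How often such an estimate holds was counted on some computed cases of the class; for further cases it may hold less often.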